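`O=Cc1ccc([C:9]#[N+:3][S-:2])cc1.Br[C:6]#[CH:4]`

C9 carries a benzene ring with an aldehyde group at the opposite ring position. It is triple-bonded to N3, which bears a formal plus charge and is joined to S2, which bears a formal minus charge. In the other molecule, C6 carries bromine and C4 carries hydrogen, with a triple bond between them. The whole change as drawn is `O=Cc1ccc([C:9]#[N+:3][S-:2])cc1.Br[C:6]#[CH:4]>>O=Cc1ccc(-[c:9]2[n:3][s:2][cH:4][c:6]2Br)cc1`. As drawn, from left to right, this step is a 1,3-dipolar cycloaddition of a nitrile sulfide to an alkyne. Partner A is `O=Cc1ccc([C:9]#[N+:3][S-:2])cc1`, which bears S2, N3 and C9, and partner B is `[CH:4]#[C:6]Br`, which bears C4 and C6. Two bonds form, C9-C6 and S2-C4. The product holds a five-membered ring, with the aryl group and the bromine on neighbouring ring carbons.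

From the structures alone, the forecaster reasoned that a carbon-carbon bond would have a short equilibrium length and a stiff profile. It thought that sulfur could start its diffuse contact from far away with small progress in bond order. C9-C6 should therefore stand further along than S2-C4 at the transition state. The forecaster pictured a definite distance for each forming bond at the transition state. The forecaster reasoned that a nitrile sulfide would be reactive with a small energy gap to an alkyne, and it judged that a polarized partner would keep the climb from the complex easy.

Now the saddle point itself. The optimised structure has 2.39 Å for C9-C6 and 2.67 Å for S2-C4 at the transition state. The forecast of 2.22 Å for C9-C6 was 0.17 Å too short. For the sulfur contact, the forecast of 2.50 Å for S2-C4 was 0.17 Å too short. The product has C9-C6 measuring 1.45 Å at the product end of the path and S2-C4 measuring 1.72 Å.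

By bond order is meant the Wiberg bond order in the IAO basis, by charge the IAO charge, at B3LYP-D3(BJ)/def2-SVP. How far along is each new bond? C9-C6 has covered 17% of the way to its product bond order at the transition state, and S2-C4 has covered 20% of the way to its product bond order. The blind forecast that C9-C6 would be further along than S2-C4 at the transition state does not hold: at the transition state, S2-C4 and C9-C6 are about equally far along. In raw figures, the bond order of C9-C6 at the transition state, 0.20, and that of S2-C4, 0.25, are about the same. The motion across the saddle point tells something else: the calculation has a single imaginary frequency of 385i cm-1, and of the stretching of the two forming bonds in the imaginary mode, C9-C6 makes up 80%. The two forming bonds have made 19% of their change in bond order on average at the transition state, and the transition state is early. Along the path the bonds change in one stage.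

Which partner gives up charge on the way there? Partner A has given up 0.10 e of charge at the transition state, and partner B has taken up 0.10 e of charge at the transition state. For the frontier orbitals, the gap from the HOMO of partner B to the LUMO of partner A at B3LYP-D3(BJ)/def2-SVP, 4.5 eV, is smaller than the gap from the HOMO of partner A to the LUMO of partner B at B3LYP-D3(BJ)/def2-SVP, 6.1 eV.

How high is the climb? Barriers are counted from the complex of the two partners; unless something else is named they are given in electronic energy, in the gas phase, at B3LYP-D3(BJ)/def2-TZVP//B3LYP-D3(BJ)/def2-SVP. The calculation gives a 15.5 kcal/mol barrier in electronic energy above the complex of the two partners at B3LYP-D3(BJ)/def2-TZVP//B3LYP-D3(BJ)/def2-SVP in the gas phase. The blind forecast of 12.0 kcal/mol for the barrier in electronic energy above the complex of the two partners at B3LYP-D3(BJ)/def2-TZVP//B3LYP-D3(BJ)/def2-SVP in the gas phase was 3.5 kcal/mol too low. What does it cost to bend each partner into shape? The 12.1 kcal/mol of electronic energy to distort partner A, the 10.6 kcal/mol of electronic energy to distort partner B and the electronic interaction energy of -14.9 kcal/mol between them add up to the barrier of 7.8 kcal/mol in electronic energy above the separated molecules at B3LYP-D3(BJ)/def2-SVP in the gas phase.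

Where does the step end? The calculation arrives at a reaction energy in electronic energy between the minima at the two ends of the path at B3LYP-D3(BJ)/def2-TZVP//B3LYP-D3(BJ)/def2-SVP in the gas phase that comes to -76.0 kcal/mol. B3LYP-D3(BJ)/def2-TZVP puts this step's reaction energy too high: on the same geometries ωB97M-V/def2-TZVP gives -85.5 kcal/mol.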